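`COC(OC)[C:8]([CH:6]=[CH2:2])=[N+:1]=[N-:3]`

Let us look at what sits around the reacting atoms. C8 carries the diazo group, with N1 bonded to it and N3 at the end of the chain; N1 bears the formal plus charge and N3 the formal minus. The same carbon holds a dimethoxymethyl group and a vinyl group, whose inner carbon is C6 and whose methylene end is C2. C2 bears no substituent. Here is the whole change on the board: `COC(OC)[C:8]([CH:6]=[CH2:2])=[N+:1]=[N-:3]>>COC(OC)[C:8]1=[CH:6][CH2:2][N:3]=[N:1]1`. The step drawn here, read from left to right, is a 1,5-electrocyclisation of a vinyldiazo compound to a 3H-pyrazole. Reading the drawing, C2-N3 forms, and this one new bond closes a five-membered ring of C8, C6, C2, N3 and N1. C6-C8 rises to a double bond, and C2-C6 and N1-C8 each drop to a single bond. The product as drawn carries no formal charges.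

What should all this cost? The forecaster reasoned that bending the nearly linear diazo arm toward C2 would be the main expense. It reasoned that the dimethoxymethyl group would do little to stabilise the diazo carbon. Both that and the bare C2 were expected to ease the closure. The forecaster reasoned that swapping a weak, charge-separated diazo unit for a neutral ring would release plenty of energy. It expected a strongly downhill step.

Now we can put energies on the board. What follows is electronic energy at ωB97M-V/def2-TZVP on geometries from B3LYP-D3(BJ)/def2-SVP in the gas phase wherever nothing else is named, with each barrier counted from the reactant at its lowest located minimum. For the saddle point, the calculation gives a barrier in electronic energy above the reactant at its lowest located minimum at ωB97M-V/def2-TZVP//B3LYP-D3(BJ)/def2-SVP in the gas phase that comes to 24.8 kcal/mol. The blind forecast of 12.0 kcal/mol for the barrier in electronic energy above the reactant at its lowest located minimum at ωB97M-V/def2-TZVP//B3LYP-D3(BJ)/def2-SVP in the gas phase came out 12.8 kcal/mol too low.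

Let us walk through the kinds of energy, one at a time. Our next entry is a barrier in electronic energy with zero-point energy above the reactant at its lowest located minimum at ωB97M-V/def2-TZVP//B3LYP-D3(BJ)/def2-SVP in the gas phase that comes to 24.0 kcal/mol. The enthalpy of activation is the difference in heat content between saddle point and reactant, which adds thermal motion and the pressure-volume term to the electronic energy. We write down a barrier in enthalpy above the reactant at its lowest located minimum at ωB97M-V/def2-TZVP//B3LYP-D3(BJ)/def2-SVP in the gas phase that comes to 23.2 kcal/mol. Then comes a barrier in free energy (harmonic, 1 atm) above the reactant at its lowest located minimum at ωB97M-V/def2-TZVP//B3LYP-D3(BJ)/def2-SVP in the gas phase that comes to 25.7 kcal/mol. The treatment of the low modes brings us to a barrier in free energy (low modes after Grimme, 1 atm) above the reactant at its lowest located minimum at ωB97M-V/def2-TZVP//B3LYP-D3(BJ)/def2-SVP in the gas phase that comes to 25.1 kcal/mol. The standard state gives us two further entries, a barrier in free energy (harmonic, 1 M) above the reactant at its lowest located minimum at ωB97M-V/def2-TZVP//B3LYP-D3(BJ)/def2-SVP in the gas phase that comes to 25.7 kcal/mol and a barrier in free energy (low modes after Grimme, 1 M) above the reactant at its lowest located minimum at ωB97M-V/def2-TZVP//B3LYP-D3(BJ)/def2-SVP in the gas phase that comes to 25.1 kcal/mol.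

From where do we count? The minimum at the reactant end of the path is a starting point of its own, and from it we have a barrier in electronic energy above the minimum at the reactant end of the path at ωB97M-V/def2-TZVP//B3LYP-D3(BJ)/def2-SVP in the gas phase that comes to 24.8 kcal/mol.

Where does the step lead? The path ends with a -14.8 kcal/mol reaction energy in electronic energy between the minima at the two ends of the path at ωB97M-V/def2-TZVP//B3LYP-D3(BJ)/def2-SVP in the gas phase. The same two minima show a -7.1 kcal/mol reaction energy in electronic energy between the minima at the two ends of the path at B3LYP-D3(BJ)/def2-SVP in the gas phase. The two sides show a -14.8 kcal/mol reaction energy in electronic energy between the separate, relaxed molecules of the two sides at ωB97M-V/def2-TZVP//B3LYP-D3(BJ)/def2-SVP in the gas phase. The blind forecast of -30.0 kcal/mol for the reaction energy in electronic energy between the separate, relaxed molecules of the two sides at ωB97M-V/def2-TZVP//B3LYP-D3(BJ)/def2-SVP in the gas phase came out 15.2 kcal/mol too low.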